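At the reactant end of the path every bond still stands as drawn on the left of this reaction: `CCO[C:2]1=[CH:8][C@@H:6]([Si:9](C)(C)C)[CH:1]=[CH:5]1>>CCO[C:2]1=[CH:5][C@H:1]([Si:9](C)(C)C)[CH:6]=[CH:8]1`. As drawn, from left to right, this step is a [1,5]-sigmatropic shift of a silyl group around a cyclopentadiene ring. The reactant `CCO[C:2]1=[CH:8][C@@H:6]([Si:9](C)(C)C)[CH:1]=[CH:5]1` is a cyclopentadiene whose five-membered ring of carbon atoms runs C2, C8, C6, C1, C5 and closes back on C2. Two double bonds lie in that ring, C2-C8 and C1-C5, and the single bond C5-C2 joins them. C6 is the one ring carbon with four single bonds: it carries a hydrogen atom and the trimethylsilyl group, whose silicon atom is Si9, and it is a stereocentre. C1, its neighbour in the ring, carries one hydrogen atom and belongs to the double bond C1-C5. C2 bears an ethoxy group through its oxygen atom and has no hydrogen atom of its own. The ring carbons C8 and C5 each carry one hydrogen atom. Each of them stands between C2 and a reacting carbon: C8 between C2 and C6, C5 between C2 and C1. The ethoxy group therefore sits next to neither C6 nor C1, but one ring atom away from both.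

Between the two ends of the path one bond forms and one breaks. The new bond Si9-C1 forms at the ring neighbour of the carbon that starts with the silyl group, and Si9-C6 breaks. The ring keeps its five atoms, and C1 and C6 stay joined by a single bond on both sides of the reaction as drawn. Four ring bonds change with this move. C6-C8 rises to a double bond, and C5-C2 rises to a double bond. C1-C5 drops to a single bond, and C2-C8 drops to a single bond. The product `CCO[C:2]1=[CH:5][C@H:1]([Si:9](C)(C)C)[CH:6]=[CH:8]1` is again a cyclopentadiene, now with its double bonds at C5-C2 and C6-C8. The ethoxy group stays on C2, which belongs to a double bond at both ends of the path. C1 is now the ring carbon with four single bonds, bearing a hydrogen atom and the trimethylsilyl group, and it is the stereocentre of the product. C6 keeps its hydrogen atom and belongs to the double bond C6-C8. Energies are electronic, at B3LYP-D3(BJ)/def2-SVP in the gas phase, counted from the minimum at the reactant end of the path; how far a bond has come means the share made of its change in Wiberg bond order between the path's two ends. 14.7 kcal/mol is the barrier, -2.2 kcal/mol the reaction energy. The saddle point in numbers: Si9-C1 2.20 Å (bond order 0.39) and Si9-C6 2.21 Å (bond order 0.38). There the two forming and breaking bonds have come 50% of their way on the mean; in its class, 152 steps computed alike, the median is 51% and eight of ten lie between 49% and 54%: this step lies at the lower edge of that span. These steps split at their median reaction energy, +1.4 kcal/mol: the half with the lower reaction energies has its saddle points at a median of 50%, the other half at 52%: in this class the bonds have come less far at the saddle points of the steps with the lower reaction energies; this step is of the half with the lower reaction energies. Beside two other classes computed alike, from the most downhill on, each with its median reaction energy and the median of how far the bonds have come at its saddle points: 205 steps of the kind a 1,3-dipolar cycloaddition of a nitrile sulfide to an alkyne: -75.4 kcal/mol, 18%; 45 steps of the kind a 1,3-dipolar cycloaddition of an azimine to an alkene: -26.9 kcal/mol, 39%; this step's own class, 152 steps: +1.4 kcal/mol, 51%.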